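Student: How high is the barrier of this step, and how far does the number differ from level to level?

Tutor: Take the drawing and read the groups, starting at the atoms that react: `C/[N:9]=[CH:6]/[CH:2]=[C:7](/c1ccc(Cl)cc1)[CH3:3]>>C[NH:9]/[CH:6]=[CH:2]\[C:7](c1ccc(Cl)cc1)=[CH2:3]`. On the left, C3 is the carbon of a methyl group on C7, and C7 also carries a chlorophenyl ring. C7 is double-bonded to C2, C2 is joined to C6, and C6 is double-bonded to N9, which bears a methyl group of its own. H3 starts on C3 and ends on N9, so the H3-C3 bond breaks and the H3-N9 bond forms. The chain between those two atoms changes as well: C3-C7 rises to a double bond, C2-C6 rises to a double bond, C7-C2 drops to a single bond and C6-N9 drops to a single bond.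

The step drawn here, read from left to right, is a [1,5] sigmatropic shift of hydrogen from a methyl group, cis to the imine carbon and facing the lone pair of nitrogen, to the nitrogen of a 1-azadiene, giving a dienamine.

Now to your question. The saddle point and the minima on both sides were optimised at B3LYP-D3(BJ)/def2-SVP. M06-2X/6-311+G(d,p) and M06-2X/6-31G(d) enter as single points on those structures. What does each of these two levels do to the barrier, and how high is the barrier at each?

Unless something else is named, an energy here is an electronic energy at B3LYP-D3(BJ)/def2-SVP in the gas phase and a barrier is counted from the reactant at its lowest located minimum. For the first single-point level, set against B3LYP-D3(BJ)/def2-SVP, M06-2X/6-311+G(d,p)//B3LYP-D3(BJ)/def2-SVP raises the barrier, counted from the reactant at its lowest located minimum, by 3.2 kcal/mol; both barriers are in electronic energy in the gas phase. For the second single-point level, set against B3LYP-D3(BJ)/def2-SVP, M06-2X/6-31G(d)//B3LYP-D3(BJ)/def2-SVP raises the barrier, counted from the reactant at its lowest located minimum, by 5.1 kcal/mol; both barriers are in electronic energy in the gas phase.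

With the shifts in hand, take the barriers themselves in the same order of levels. H3 has to cross a barrier of 25.2 kcal/mol at B3LYP-D3(BJ)/def2-SVP in the gas phase, in electronic energy, above the reactant at its lowest located minimum on its way from C3 to N9. The first single point assigns the step a barrier of 28.4 kcal/mol at M06-2X/6-311+G(d,p)//B3LYP-D3(BJ)/def2-SVP in the gas phase, in electronic energy, above the reactant at its lowest located minimum. The second single point assigns it a barrier of 30.3 kcal/mol at M06-2X/6-31G(d)//B3LYP-D3(BJ)/def2-SVP in the gas phase, in electronic energy, above the reactant at its lowest located minimum.

And the two ends of the step, leaving the saddle point aside? The optimisation level gives the step a 3.1 kcal/mol reaction energy at B3LYP-D3(BJ)/def2-SVP in the gas phase, in electronic energy, between the reactant and the product, each at its lowest located minimum. With the first single point comes a 2.9 kcal/mol reaction energy at M06-2X/6-311+G(d,p)//B3LYP-D3(BJ)/def2-SVP in the gas phase, in electronic energy, between the reactant and the product, each at its lowest located minimum. With the second comes a 6.8 kcal/mol reaction energy at M06-2X/6-31G(d)//B3LYP-D3(BJ)/def2-SVP in the gas phase, in electronic energy, between the reactant and the product, each at its lowest located minimum.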